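I start with what is drawn. On one side stands `C=[CH:1]C`. C1 carries a methyl group, H1, and a double bond to a methylene end. On the other side stands `N[N:2](O)[CH:9]=O`. N2 carries an amino group, a hydroxyl group and the formyl carbon C9.

I write the whole step out: `C=[CH:1]C.N[N:2](O)[CH:9]=O>>C=[C:1](C)[CH:9]=O.N[NH:2]O`.

Now I compare the two sides. The formyl group sits on N2 at the left and on C1 at the right. H1 sits on C1 at the left and on N2 at the right. The methyl group, the methylene end, the amino group and the hydroxyl group stay where they are. So two bonds form and two bonds break. C1-C9 forms. H1-N2 forms. C1-H1 breaks. N2-C9 breaks. That is an exchange of partners between C1 and N2. At the saddle point the reacting atoms C1, C9, N2 and H1 form a ring of four atoms.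

The saddle point and the minima on both sides were optimised at B3LYP-D3(BJ)/def2-SVP. Every other level is a single point on those geometries. I keep that fixed in my head.

Three questions are open. How high is the barrier? How far does that number differ from level to level? And where do the two products stand against the two reactants?

I need energies now, and one convention comes ahead of them: energies are given in electronic energy at B3LYP-D3(BJ)/def2-SVP in the gas phase, unless something else is named, and a barrier is counted from the separated molecules.

I take the shifts ahead of the barriers, starting with the dispersion term inside the geometry's own level. At B3LYP-D3(BJ)/def2-SVP, in electronic energy, the D3(BJ) dispersion term lowers the barrier, counted from the separated molecules, by 5.6 kcal/mol. Now I change level altogether. Going from B3LYP-D3(BJ)/def2-SVP to M06-2X/def2-TZVP//B3LYP-D3(BJ)/def2-SVP, in electronic energy in the gas phase, raises the barrier, counted from the separated molecules, by 4.9 kcal/mol. One level remains on my list. Going from B3LYP-D3(BJ)/def2-SVP to ωB97M-V/def2-TZVP//B3LYP-D3(BJ)/def2-SVP, in electronic energy in the gas phase, raises the barrier, counted from the separated molecules, by 4.8 kcal/mol.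

Now the barriers themselves, in the same order. I begin at the level of the geometry, where the step has to pass a 59.6 kcal/mol barrier in electronic energy above the separated molecules at B3LYP-D3(BJ)/def2-SVP in the gas phase. The calculation then shows a 65.2 kcal/mol barrier in electronic energy above the separated molecules at B3LYP/def2-SVP//B3LYP-D3(BJ)/def2-SVP in the gas phase. A 64.5 kcal/mol barrier in electronic energy above the separated molecules at M06-2X/def2-TZVP//B3LYP-D3(BJ)/def2-SVP in the gas phase comes next. Then I reach a 64.4 kcal/mol barrier in electronic energy above the separated molecules at ωB97M-V/def2-TZVP//B3LYP-D3(BJ)/def2-SVP in the gas phase.

That leaves the third question, the two ends of the step. I note a reaction energy in electronic energy between the separate, relaxed molecules of the two sides at B3LYP-D3(BJ)/def2-SVP in the gas phase that comes to 8.3 kcal/mol. Beside it I set a reaction energy in electronic energy between the separate, relaxed molecules of the two sides at B3LYP/def2-SVP//B3LYP-D3(BJ)/def2-SVP in the gas phase that comes to 8.8 kcal/mol. Then I write down a reaction energy in electronic energy between the separate, relaxed molecules of the two sides at M06-2X/def2-TZVP//B3LYP-D3(BJ)/def2-SVP in the gas phase that comes to 6.1 kcal/mol. I finish on a reaction energy in electronic energy between the separate, relaxed molecules of the two sides at ωB97M-V/def2-TZVP//B3LYP-D3(BJ)/def2-SVP in the gas phase that comes to 5.3 kcal/mol.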